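`COC[N+:5]([BH-:7](C)C)=[CH2:4]`

What happens to a hydrogen move from boron to carbon when the group on N5 is swapped from 3-chlorophenyl to methoxymethyl? Here is the methoxymethyl member as drawn: `COC[N+:5]([BH-:7](C)C)=[CH2:4]>>COC[N:5]([B:7](C)C)[CH3:4]`. Here is the 3-chlorophenyl member: `C[BH-:7](C)[N+:5](c1cccc(Cl)c1)=[CH2:4]>>C[B:7](C)[N:5](c1cccc(Cl)c1)[CH3:4]`.

The drawing tells me what has to happen before any number comes in. In each reactant, N5 carries a formal plus charge and B7 a formal minus charge. C4 is a methylene end, double-bonded to N5, and H7 sits on B7. H7-C4 forms, B7-H7 breaks and C4-N5 drops to a single bond. The formal charges are gone in the product.

Everything else stays put, and the one change is the group on N5. In one member, N5 bears a six-membered carbon ring directly, with a chlorine on that ring. In the other, N5 bears an open chain of carbon, oxygen and carbon. Either way, the group stands on the atom that is bonded to both C4 and B7, the two atoms that trade H7.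

That leaves three things open for me. How high is the barrier in each member? What goes on at the bond being made and at the bond being broken? Where does each step end?

Energies need a convention: the level is ωB97M-V/def2-TZVP//B3LYP-D3(BJ)/def2-SVP in the gas phase, the energies are given in electronic energy and a barrier is counted from the reactant at its lowest located minimum, unless something else is named. For this pair, going from the 3-chlorophenyl member to the methoxymethyl member raises the barrier in electronic energy above the reactant at its lowest located minimum at ωB97M-V/def2-TZVP//B3LYP-D3(BJ)/def2-SVP in the gas phase by 2.9 kcal/mol, from 24.9 kcal/mol to 27.8 kcal/mol.

Now the transition states, where the bond orders are of Wiberg's kind, in the IAO basis, at B3LYP-D3(BJ)/def2-SVP. In the calculation, the transition state is early in both members. C4 is the atom that takes up H7, and the group on N5 is one bond away from it. The bond I ask about is therefore H7-C4, and then B7-H7, the one that has to give way. How evenly do the two change in each member? On these points, the two members are about the same in the mean share of their change in bond order that the two forming and breaking bonds have made, the share of its change in bond order that H7-C4 has made, the share of its change in bond order that B7-H7 has made and the synchronicity, all at the transition state.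

Then the end of the step. In both products, H7 is part of a new methyl group on N5, and B7 holds two methyl groups and N5. Comparing the two ends of the path, the reaction energy in electronic energy between the reactant and the product, each at its lowest located minimum at ωB97M-V/def2-TZVP//B3LYP-D3(BJ)/def2-SVP in the gas phase for the 3-chlorophenyl member, -38.5 kcal/mol, is lower than that for the methoxymethyl member, -37.2 kcal/mol.

A second pair of barriers comes last. Here the barrier in electronic energy above the reactant at its lowest located minimum at B3LYP-D3(BJ)/def2-SVP in the gas phase for the 3-chlorophenyl member, 24.6 kcal/mol, is lower than that for the methoxymethyl member, 28.7 kcal/mol.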